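At what two distances from the reacting carbon do nitrogen and chlorine stand at the saddle point of this step, and how high is that saddle point?

The reaction as drawn is `c1(ccc(cc1)C[N:2](Cc1ccccc1)C[C@@H]1CCN(C)C(O1)=O)[N+]([O-])=O.[CH2:3]([Cl:9])C(=O)NC>>CNC(=O)[CH2:3][N@+:2](Cc1ccccc1)(Cc1ccc([N+](=O)[O-])cc1)C[C@@H]1CCN(C)C(=O)O1.[Cl-:9]`.

The change drawn is a substitution of halide by a tertiary amine.

On the left, the substrate carries N2, a neutral nitrogen bearing three carbon substituents: a benzyl group, a second benzyl group with a nitro group at the para position, and a methylene group bonded to the ring carbon next to the ring oxygen of a six-membered cyclic carbamate. The chloroacetamide carries C3, which bears Cl9, two hydrogens and the carbonyl carbon of an amide group whose nitrogen has a methyl group. On the right, N2 bears four carbon substituents and a formal positive charge, and chloride stands apart as an anion. N2-C3 forms and C3-Cl9 breaks; no other bond changes.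

What are the two distances at the saddle point? How straight is the line through N2, C3 and Cl9? Which partner gives up charge?

The optimised structure on the left has a C3-Cl9 distance of 1.79 Å at the reactant end. The saddle point shows 2.06 Å for N2-C3 and 2.34 Å for C3-Cl9 at the saddle, with an angle N2-C3-Cl9 of 161° in the transition structure. The structure on the right has N2-C3 measuring 1.50 Å at the path's product end.

For the electronic picture of the two bonds, Wiberg bond orders and charges were taken from GFN2-xTB. The saddle point has N2-C3 with a bond order of 0.35 at the saddle and C3-Cl9 with a bond order of 0.51. As for the two partners, the substrate has given up charge at the transition state, and the chloroacetamide has taken up charge at the saddle point.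

What remains is the height of the saddle point, and gas-phase electronic energy is meant, measured from the complex of both partners, if nothing else is said. The energies and structures come from a neural network potential named OrbMol v2. The calculation puts this step at a 37.2 kcal/mol barrier. The path was traced from a single starting conformer. The potential was built to copy ωB97M-V/def2-TZVPD.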